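In the nitrile sulfide `FC(F)[C:8]#[N+:5][S-:3]` a difluoromethyl group sits on C8, and C8 is drawn with a triple bond to N5. N5 carries a formal positive charge and is bonded to S3, which carries a formal negative charge. The chain C8, N5, S3 thus has carbon at one end and sulfur at the other, and both fluorines stand on the carbon next to C8. In the alkene `C[C:2](C)=[CH:4]c1ccoc1` the double bond joins C2 to C4. Two methyl groups sit on C2; C4 carries one hydrogen and a furan ring, attached through a ring carbon that has no bond to the ring oxygen.

The two ends of the chain can meet the two ends of the double bond in two ways. The product as drawn, `C[C:2]1(C)[C:8](C(F)F)=[N:5][S:3][C@H:4]1c1ccoc1`, shows the pairing that occurs here: C8 bonds to C2 and S3 bonds to C4. C8-C2 forms and S3-C4 forms in the same step, which joins the carbon bearing the two methyl groups to the carbon bearing the difluoromethyl group, and the carbon bearing the furan ring to sulfur. C8-N5 is drawn triple in the reactant and double in the product, and C2-C4 drops to a single bond. The drawn product carries no formal charges. S3 and N5 remain bonded to each other, and the furan ring is drawn unchanged.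

The new ring of the product has five members: three carbons, one nitrogen and one sulfur, with sulfur and nitrogen adjacent. In that product C2 carries four carbon substituents, and C4, with hydrogen, sulfur, the furan ring and C2 around it, is a stereocentre drawn in one configuration.

Each number in a solvent rests on single points at the gas-phase geometries, in electronic energy at B3LYP-D3(BJ)/def2-SVP, and is set against the gas phase; the barrier is counted from the complex of the two partners; up to 0.5 kcal/mol counts as about the same. For this step the calculation finds a barrier of 11.1 kcal/mol in the gas phase. In acetonitrile the conductor-like model raises the barrier by 1.0 kcal/mol and SMD raises it by 1.8 kcal/mol. In toluene the conductor-like model raises the barrier by 0.5 kcal/mol and SMD raises it by 1.4 kcal/mol: the first counts as about the same as in the gas phase. Between the two solvents in the conductor-like model the barrier differs by 0.5 kcal/mol, which counts as about the same. Charges are IAO charges. The labelled atoms are C8, N5 and S3 of the nitrile sulfide and C2 and C4 of the alkene; at them C8-C2 and S3-C4 form, C8-N5 goes from a drawn triple to a drawn double bond, and C2-C4 drops to a single bond. The labelled atoms bear about as much charge, whatever its sign, at the transition state as at the reactant end of the path. Of every 100 steps computed alike whose labelled atoms bear about as much charge, signs aside, at the transition state, acetonitrile in the conductor-like model lowers the barrier in 46, leaves it about the same in 36 and raises it in 18: this step is one of the 18 with the higher barrier; in SMD acetonitrile raises this step's barrier.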